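`c1cc(-c2c[c:1]([O:5][CH2:2][CH:9]=[CH2:11])[cH:3][cH:10][cH:7]2)ccn1`

A: On the benzene ring, C1 carries the ether oxygen O5, and O5 carries an allyl chain running C2, C9, C11. C3, the ring neighbour of C1, bears only hydrogen, and a pyridyl group stands on the ring carbon next to C7. The step as drawn: `c1cc(-c2c[c:1]([O:5][CH2:2][CH:9]=[CH2:11])[cH:3][cH:10][cH:7]2)ccn1>>C1=C(c2ccncc2)[CH:7]=[CH:10][C@@H:3]([CH2:11][CH:9]=[CH2:2])[C:1]1=[O:5]`

B: Which bonds must change?

A: C3-C11 forms and O5-C2 breaks. C1-O5 rises to a double bond, C2-C9 gains double-bond character, and C9-C11 drops to a single bond. As drawn, from left to right, this step is a Claisen-type [3,3]-sigmatropic rearrangement of an allyl vinyl or allyl aryl ether, sulfide or amine.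

B: What would one expect for the energy of the product?

A: The forecaster reasoned that a tetrahedral C3 would cost the ring its aromatic character. It thought the new carbonyl at C1 would repay that only in part, so the product should lie above the ether.

B: And for the barrier?

A: The forecaster argued that aromatic character would already be partly lost at the saddle point. It also expected a boat to bring eclipsing and poorer overlap than a chair would. The forecaster concluded that the barrier should exceed that of a chair path.

B: Then let us count. On what basis?

A: One convention first: unless the sentence names something else, read every energy as electronic energy at ωB97M-V/def2-TZVP on geometries from B3LYP-D3(BJ)/def2-SVP in the gas phase and every barrier as measured from the reactant at its lowest located minimum. The path computed for this step runs through the boat saddle point. For this step the calculation gives a 45.5 kcal/mol barrier in electronic energy above the reactant at its lowest located minimum at ωB97M-V/def2-TZVP//B3LYP-D3(BJ)/def2-SVP in the gas phase. On the climb itself, the blind forecast of 38.0 kcal/mol for the barrier in electronic energy above the reactant at its lowest located minimum at ωB97M-V/def2-TZVP//B3LYP-D3(BJ)/def2-SVP in the gas phase was 7.5 kcal/mol too low.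

B: What comes first beside the bare electronic energy?

A: Zero-point energy is the vibrational energy a molecule keeps even in its lowest state. Next comes a 43.7 kcal/mol barrier in electronic energy with zero-point energy above the reactant at its lowest located minimum at ωB97M-V/def2-TZVP//B3LYP-D3(BJ)/def2-SVP in the gas phase.

B: And enthalpy?

A: Here we have a 43.5 kcal/mol barrier in enthalpy above the reactant at its lowest located minimum at ωB97M-V/def2-TZVP//B3LYP-D3(BJ)/def2-SVP in the gas phase. Free energy enters with a 44.4 kcal/mol barrier in free energy (harmonic, 1 atm) above the reactant at its lowest located minimum at ωB97M-V/def2-TZVP//B3LYP-D3(BJ)/def2-SVP in the gas phase.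

B: And the low modes?

A: Their treatment brings a 44.1 kcal/mol barrier in free energy (low modes after Grimme, 1 atm) above the reactant at its lowest located minimum at ωB97M-V/def2-TZVP//B3LYP-D3(BJ)/def2-SVP in the gas phase.

B: The standard state?

A: Moving to the other one yields a 44.4 kcal/mol barrier in free energy (harmonic, 1 M) above the reactant at its lowest located minimum at ωB97M-V/def2-TZVP//B3LYP-D3(BJ)/def2-SVP in the gas phase. With the low modes treated again, the figure is a 44.1 kcal/mol barrier in free energy (low modes after Grimme, 1 M) above the reactant at its lowest located minimum at ωB97M-V/def2-TZVP//B3LYP-D3(BJ)/def2-SVP in the gas phase.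

B: From where else can the count start?

A: The end of the path itself is a starting point of its own, and from there the climb is a 44.8 kcal/mol barrier in electronic energy above the minimum at the reactant end of the path at ωB97M-V/def2-TZVP//B3LYP-D3(BJ)/def2-SVP in the gas phase.

B: Where does the step lead?

A: The path ends with a reaction energy that comes to 10.6 kcal/mol in electronic energy between the minima at the two ends of the path at ωB97M-V/def2-TZVP//B3LYP-D3(BJ)/def2-SVP in the gas phase. The method behind the geometries reports a reaction energy that comes to 11.9 kcal/mol in electronic energy between the minima at the two ends of the path at B3LYP-D3(BJ)/def2-SVP in the gas phase. Another count brings a reaction energy that comes to 9.8 kcal/mol in electronic energy between the reactant and the product, each at its lowest located minimum at ωB97M-V/def2-TZVP//B3LYP-D3(BJ)/def2-SVP in the gas phase. The blind forecast of 7.0 kcal/mol for the reaction energy in electronic energy between the reactant and the product, each at its lowest located minimum at ωB97M-V/def2-TZVP//B3LYP-D3(BJ)/def2-SVP in the gas phase was 2.8 kcal/mol too low.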